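In `C[C:1]1=[CH:8][CH2:10][CH:2]=[C:7](Cc2ccccc2)[CH2:3]1>>C[c:1]1[cH:8][cH:10][cH:2][c:7](Cc2ccccc2)[cH:3]1.[H][H]`, the bond H10-H3 has to be made, and the bonds H10-C10 and C3-H3 have to be broken. As drawn, from left to right, this step is a loss of dihydrogen from a cyclohexa-1,4-diene to an arene. The reactant is built on a six-membered carbon ring, read in order as C1, C8, C10, C2, C7 and C3. Its two drawn double bonds are C8-C1 and C7-C2, and its two saturated ring positions are C10 and C3, each a methylene carbon with two hydrogens. H10 is one of the pair on C10, and H3 is one of the pair on C3. C10 and C3 stand opposite each other in the ring, with C8 and C1 between them on one side and C2 and C7 on the other. A methyl group is attached to C1 and a benzyl group to C7, and both of these carbons are bonded to C3. C8 and C2 each carry one hydrogen and are the two ring neighbours of C10. The phenyl ring of the benzyl group is joined to C7 through its own methylene carbon, and none of its bonds changes. The two departing hydrogens come from different ring carbons, and the new H10-H3 bond joins them as dihydrogen. The ring of the other product is a benzene ring. C10-C8, C10-C2, C1-C3 and C3-C7, single as drawn in the reactant, gain double-bond character. C8-C1 and C7-C2, double as drawn in the reactant, become bonds of the arene ring. C10 and C3 now each bear one hydrogen. The geometries come from B3LYP-D3(BJ)/def2-SVP; the barriers, electronic energies in the gas phase, count from the reactant at its lowest located minimum. Between B3LYP-D3(BJ)/def2-SVP and ωB97M-V/def2-TZVP this step's barrier moves by +3.8 kcal/mol: from 47.2 kcal/mol to 51.0 kcal/mol. Eight of ten of the 73 steps of its class computed alike show a move between +3.2 kcal/mol and +4.0 kcal/mol, with a median of +3.6 kcal/mol: this step lies inside that span. In eight of ten or more of these steps the class's median, added to the barrier at B3LYP-D3(BJ)/def2-SVP, gave the barrier at ωB97M-V/def2-TZVP to within 0.4 kcal/mol: on a next step of the class computed alike allow for that much. On this step itself 47.2 kcal/mol with the median added gives 50.8 kcal/mol, 0.2 kcal/mol from the 51.0 kcal/mol at ωB97M-V/def2-TZVP: within that allowance; with nothing added the two barriers lie 3.8 kcal/mol apart; this step is itself among the 73 steps counted.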